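The reactant `[H]/[N:5]=[CH:7]\[CH:2]=[C:3]=N` is an open chain of five heavy atoms. At one end stands the imine nitrogen N5, which carries a hydrogen and is doubly bonded to the methine carbon C7. C7 is singly bonded to a second methine carbon, C2, and C2 is doubly bonded to C3. C3 bears no hydrogen and holds a further double bond to the terminal nitrogen of the chain, so two cumulated double bonds meet at this carbon. The product `[H]/N=[C:3]1\[CH:2]=[CH:7][NH:5]1` contains the same atoms in a ring, with the former terminal nitrogen left outside it as an imine group on C3. With labels the step is written `[H]/[N:5]=[CH:7]\[CH:2]=[C:3]=N>>[H]/N=[C:3]1/[NH:5][CH:7]=[CH:2]1`.

The drawn structures show what has to happen. N5-C3 forms as a new bond between the two ends of the reacting chain. C2-C3 drops to a single bond, C7-C2 rises to a double bond, and C7-N5 drops to a single bond. No bond breaks outright, and the hydrogen on N5 stays where it is. At the saddle point the reacting atoms N5, C7, C2 and C3 form a ring of four atoms.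

The saddle point and the minima on both sides of it were optimised at B3LYP-D3(BJ)/def2-SVP in the gas phase. Each further level enters as a single point on these structures. How high is the barrier of this ring closure, and how much does the number move when the level is changed? What does the product end of the path cost or give back at each level? A convention is needed for the energies: unless something else is named, an energy here is an electronic energy at B3LYP-D3(BJ)/def2-SVP in the gas phase, and a barrier is counted from the minimum at the reactant end of the path.

For the climb to the saddle point, keeping the structures of the saddle point and of the minima on both sides as B3LYP-D3(BJ)/def2-SVP gave them, the barrier in electronic energy above the minimum at the reactant end of the path in the gas phase is 43.9 kcal/mol at B3LYP-D3(BJ)/def2-SVP, 44.1 kcal/mol at B3LYP/def2-SVP, 45.3 kcal/mol at M06-2X/def2-TZVP and 43.8 kcal/mol at ωB97M-V/def2-TZVP.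

The reaction energies are taken in the same order of levels. At the level of the geometry the calculation gives a reaction energy of 9.8 kcal/mol in electronic energy between the minima at the two ends of the path at B3LYP-D3(BJ)/def2-SVP in the gas phase. With the dispersion term left out it gives a reaction energy of 9.5 kcal/mol in electronic energy between the minima at the two ends of the path at B3LYP/def2-SVP//B3LYP-D3(BJ)/def2-SVP in the gas phase. The next level yields a reaction energy of 8.3 kcal/mol in electronic energy between the minima at the two ends of the path at M06-2X/def2-TZVP//B3LYP-D3(BJ)/def2-SVP in the gas phase. The final level of the series yields a reaction energy of 7.2 kcal/mol in electronic energy between the minima at the two ends of the path at ωB97M-V/def2-TZVP//B3LYP-D3(BJ)/def2-SVP in the gas phase.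

The shifts of the barrier against the level of the geometry come next. According to the calculation, at B3LYP-D3(BJ)/def2-SVP, in electronic energy, the D3(BJ) dispersion term moves the barrier, counted from the minimum at the reactant end of the path, by 0.3 kcal/mol, which counts as about the same. Then, in electronic energy in the gas phase, the change from B3LYP-D3(BJ)/def2-SVP to M06-2X/def2-TZVP//B3LYP-D3(BJ)/def2-SVP raises the barrier, counted from the minimum at the reactant end of the path, by 1.5 kcal/mol. Finally, in electronic energy in the gas phase, the change from B3LYP-D3(BJ)/def2-SVP to ωB97M-V/def2-TZVP//B3LYP-D3(BJ)/def2-SVP moves the barrier, counted from the minimum at the reactant end of the path, by 0.0 kcal/mol, which counts as about the same.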